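`COC(OC)[C@H:7]1[C:9](=O)[CH:6]=[C:8]1c1ccccc1`

The reactant is built on a four-membered ring that holds a ketone carbonyl and a carbon-carbon double bond. C7 bears a dimethoxymethyl group and one hydrogen, C8 bears a phenyl group, C6 bears one hydrogen, and C9 is the carbonyl carbon, joined to both C7 and C6. The reaction as drawn is `COC(OC)[C@H:7]1[C:9](=O)[CH:6]=[C:8]1c1ccccc1>>COC(OC)/[CH:7]=[C:8](/c1ccccc1)[CH:6]=[C:9]=O`. As drawn, from left to right, this step is an electrocyclic ring opening of a cyclobutenone to a vinylketene. Read from the drawing, C9-C7 breaks, and C6-C8 drops to a single bond. C8-C7 rises to a double bond, and C9-C6 rises to a double bond, so that C6, C9 and the carbonyl oxygen form a ketene unit on the open chain. The phenyl group stays on C8 and the dimethoxymethyl group stays on C7.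

From these structures one would expect the barrier to come from a contest between two effects. Opening the small ring should help, while lengthening a full carbon-carbon single bond before the new pi system takes over should cost energy. The phenyl group on C8 should lend the transition state some stabilisation, and the dimethoxymethyl group on C7 should have a small electronic effect on the barrier. The transition state should lie midway, with C9-C7 stretched and the ketene unit and the new double bond partly formed. The forecaster reasoned that a moderately exothermic reaction would favour neither end. The forecaster pictured a single smooth stage with one transition state.

For the numbers that follow, unless something else is named, an energy here is an electronic energy at B3LYP-D3(BJ)/def2-SVP in the gas phase, and a barrier is counted from the minimum at the reactant end of the path. The charges are IAO charges and the bond orders are of Wiberg's kind, in the IAO basis. The bond to follow along the path is C9-C7, the one that breaks. 26% into the stretch of the path in which the bonds change, the electronic energy at B3LYP-D3(BJ)/def2-SVP in the gas phase stands at 18.7 kcal/mol above the minimum at the reactant end of the path; C9-C7 is 1.84 Å long (bond order 0.72). C9-C7 is again the bond to read at the next point. 60% into that stretch the energy stands at 28.1 kcal/mol; C9-C7 is 2.16 Å long (bond order 0.38). At 60% of that stretch the path is not yet at its end: the energy there lies 26.3 kcal/mol above the minimum at the product end of the path. The step has a reaction energy in electronic energy between the minima at the two ends of the path at B3LYP-D3(BJ)/def2-SVP in the gas phase that comes to 1.8 kcal/mol. At this level and between these minima the step is slightly uphill, so the forecaster's guess of a moderately exothermic reaction does not hold. How high is the climb from the reactant end? The calculation puts it at a 28.1 kcal/mol barrier in electronic energy above the minimum at the reactant end of the path at B3LYP-D3(BJ)/def2-SVP in the gas phase. Beside it stands a 29.7 kcal/mol barrier in electronic energy above the minimum at the reactant end of the path at ωB97M-V/def2-TZVP//B3LYP-D3(BJ)/def2-SVP in the gas phase. The blind forecast of 29.0 kcal/mol for the barrier in electronic energy above the minimum at the reactant end of the path at B3LYP-D3(BJ)/def2-SVP in the gas phase was 0.9 kcal/mol too high, which counts as a hit. Where does the transition state lie? The transition state comes at 60% of the stretch of the path in which the bonds change. The blind forecast that the transition state would be central does not hold: judged by how far the bond changes have come, the transition state is late. On the shape of the path, the forecast that the path would run in one stage holds: the path has a single stage.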